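Notes to self on one step, drawn with labels: `n1c(scc1)[C@](C#Cc1c[c:7]2[c:10](cc1)[n:8][c:11]([cH:12][c:13]2-c1cn[nH]c1)[O:5][C:6](C)([CH:1]=[CH2:2])C)(O)C>>[C:11]1(=[O:5])[N:8]=[c:10]2ccc(c[c:7]2=[C:13](c2c[nH]nc2)[C@H:12]1[CH2:2][CH:1]=[C:6](C)C)C#C[C@](c1nccs1)(C)O`

Seeing only these structures, the forecaster pictured one concerted shift over six atoms. It expected the allyl unit to be inverted and to appear as a prenyl group on C12.

As drawn, the step is a Claisen shift of an allyl aryl ether.

Reading the drawing: in the reactant O5 links C6 to ring carbon C11, and C6 carries two methyl groups plus the vinyl unit of C1 and C2. C2-C12 forms and C6-O5 breaks. C1-C6 becomes a double bond, C2-C1 becomes single, and O5-C11 becomes double. In the product C12 has four single bonds, one of them to a hydrogen.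

The forecaster reasoned that cost would be the main issue. It thought a tetrahedral C12 would take the aromatic character from the nitrogen ring, and it expected the benzo ring to be forced into an ortho-quinoid pattern. The new carbonyl at C11 should only partly pay for that. The forecaster concluded that the step would be clearly uphill, and it argued that this would make the transition state later and the barrier higher.

Other effects should pull the opposite way. The forecaster reasoned that the two methyl groups on C6 would stabilise positive charge there and weaken the carbon-oxygen bond. It expected the nitrogen ring to accept negative charge well. It pictured a loose, dissociative transition state, an allyl cation paired with a quinolinone-type anion. That polar character should bring the barrier down, though it would get no outside help in the gas phase. It expected the pyrazole at C13 to hinder the forming centre slightly. The forecaster judged that these effects would partly cancel in the barrier.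

For the geometry, the forecaster expected a strongly stretched C6-O5. It expected C2-C12 to be stretched to a similar length, since the looseness from the tertiary centre should be offset by the lateness from the uphill energy.

Now the energies. Counting starts at the minimum on the reactant side, in gas-phase electronic energy. Structures and energies were obtained with a neural network potential, OrbMol v2.

The computed step has a barrier of 42.8 kcal/mol. The blind forecast of 33.0 kcal/mol for the barrier was 9.8 kcal/mol too low. Next comes a 22.8 kcal/mol reaction energy between the two end minima. The barrier comes from a single initial conformer.

Now the transition state itself; bond orders are Wiberg's, by GFN2-xTB. The new bond shows C2-C12 with a bond order of 0.39 at the transition state. Around O5 the calculation gives C6-O5 with a bond order of 0.19 and O5-C11 with a bond order of 1.50. Around C1 there is C1-C6 with a bond order of 1.45 and C2-C1 with a bond order of 1.42. Around C13 the ring has C12-C13 with a bond order of 1.29 and C13-C7 with a bond order of 1.33. Around N8 stand C11-N8 with a bond order of 1.25 and C10-N8 with a bond order of 1.42.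

Distances last, with the new bond taken up here. The product has C2-C12 of length 1.57 Å at the end of the path, and the transition state has a C2-C12 length of 2.11 Å at the saddle. The guess of 2.40 Å for C2-C12 came out 0.29 Å too long.

Then the bond that breaks. The reactant has C6-O5 at 1.46 Å at the path's start, and the transition state has C6-O5 measuring 2.23 Å in the transition structure. The forecast of 2.30 Å for C6-O5 came out 0.07 Å too long. The potential imitates ωB97M-V/def2-TZVPD. A correction fitted to DFT on related steps lowered the energy of the saddle point by three tenths of a kcal/mol.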